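We put the step on the board and look at it for a moment: `O1[C@H](CC(=N1)Br)[C@H]([NH2+:7][C@:3](OC(C)(C)C)([O-:1])Oc1ccccc1)CSCc1ccccc1.c1c[nH:11][c:8](cc1)=[O:4]>>[NH:7]([C@@H]([C@@H]1ON=C(Br)C1)CSCc1ccccc1)[C@:3](OC(C)(C)C)([OH:1])Oc1ccccc1.c1c[c:8]([n:11]cc1)[OH:4]`.

The forecaster thought that the separated charges of the adduct would be very costly in the gas phase. It reasoned that the oxyanion at O1 would be a far stronger base than the deprotonated pyridone nitrogen. It argued that the ammonium at N7 would be a strong acid next to the carbonyl oxygen O4. The forecaster reasoned that neutralising charge should drive both transfers. It pictured the two molecules lying tightly together, with H11 pointing at O1 and H7 pointing at O4. It judged that the heavy atoms would need no great reorganisation. It argued that zero-point loss in the stretching modes of the moving protons should lower the free-energy barrier further. The forecaster expected H11 to move first because the oxyanion would supply the driving force. It reasoned that H11 would lie past the midpoint at the transition state, closer to O1 than to N11. The forecaster concluded with a figure for the barrier and with lengths for the two bonds to H11.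

Now we turn to the calculation. The change drawn is a proton relay through 2-pyridone that turns a zwitterionic tetrahedral adduct into the neutral one.

Let us read the drawing once more before any number goes up. In the substrate, C3 is bonded to O1, to N7, to a tert-butoxy oxygen and to a phenoxy oxygen. O1 carries the negative charge and N7 the positive one. In the pyridone, N11 bears H11 and C8 bears O4. Two bonds form, O1-H11 and H7-O4, and two break, N7-H7 and N11-H11. In the products the former H7 is bonded to O4 and the former H11 to O1.

Next, the height of the step. Numbers mean gas-phase free energy (1 atm, 298 K, low modes treated after Grimme), measured from the minimum on the reactant side; in that minimum the molecules form a single complex. Behind coordinates and energies stands OrbMol v2, a neural network potential.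

The calculation arrives at a barrier of 2.4 kcal/mol. The blind guess of 3.0 kcal/mol for the barrier lies 0.6 kcal/mol over the calculated value. For the energy of the step as a whole, we write down a reaction energy that comes to -1.2 kcal/mol between the two end minima, the products lying together as one complex. The start is one located arrangement of the partners, in one conformer, which need not be the lowest.

What do the two breaking bonds look like in the reactants? We have an N7-H7 distance of 1.05 Å at the path's reactant end and N11-H11 measuring 1.05 Å at the reactant end.

Now the transition state itself. The Wiberg bond orders were taken from GFN2-xTB. We begin with H7, between N7 and O4. The saddle point has N7-H7 at 1.22 Å at the saddle and H7-O4 measuring 1.28 Å in the transition state. In bond orders we write a bond order of 0.51 for N7-H7 and a bond order of 0.37 for H7-O4. Two bonds that hold no moving proton carry numbers as well: a bond order of 1.15 for C3-O1 and a bond order of 1.32 for O4-C8.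

The other proton is H11, between N11 and O1. On its oxygen side we find an O1-H11 distance of 1.20 Å in the transition structure. The forecast of 1.13 Å for O1-H11 is 0.07 Å shorter than the calculated value. Set beside the other forming bond, H7-O4 in the transition structure, 1.28 Å, is longer than O1-H11, 1.20 Å. The same bond at the saddle point has a bond order of 0.45 for O1-H11 in the transition structure. For comparison, we add O1-H11 measuring 1.00 Å at the product end.

That leaves the nitrogen side of H11, with a bond order of 0.42 for N11-H11 in the transition structure and N11-H11 measuring 1.28 Å in the transition structure. The forecast of 1.35 Å for N11-H11 is 0.07 Å longer than the calculated value. The potential approximates ωB97M-V with def2-TZVPD. The energy of the saddle point was lowered by three tenths of a kcal/mol, to agree with DFT on related steps.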